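A: Look at the open chain `CC(C)(C)[C:7](/[CH:9]=[CH:4]\[CH:2]=[CH2:5])=[O:8]`. C7 carries a tert-butyl group and the carbonyl oxygen O8. From C7 the chain runs over C9, C4 and C2 to the terminal methylene carbon C5, and the C4-C9 double bond is drawn cis.

B: And the product?

A: `CC(C)(C)[C:7]1=[CH:9][CH:4]=[CH:2][CH2:5][O:8]1`, a six-membered ring with one oxygen. C5-O8 forms, and C5 ends as the saturated carbon next to O8. As drawn, C5-C2, C4-C9 and C7-O8 each drop to a single bond, while C2-C4 and C9-C7 each rise to a double bond.

B: What would one say about the energies from the structures alone?

A: The forecaster reasoned that the six atoms close in one pericyclic event with six pi electrons. It reasoned that the oxygen lone pair and the polar new bond should ease the closure relative to an all-carbon triene. The forecaster thought that the tert-butyl group would make closure a little easier and a little more favourable. The exchange of bonds was expected to be roughly even, so the forecaster expected the ring to lie slightly below the open dienone.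

B: Before any value, the convention?

A: Throughout, the level is ωB97M-V/def2-TZVP//B3LYP-D3(BJ)/def2-SVP in the gas phase and the energies are given in electronic energy, unless something else is named; a barrier is counted from the reactant at its lowest located minimum.

B: How high is the saddle point, then?

A: The calculation finds a 22.8 kcal/mol barrier in electronic energy above the reactant at its lowest located minimum at ωB97M-V/def2-TZVP//B3LYP-D3(BJ)/def2-SVP in the gas phase. On that height: the blind forecast of 21.0 kcal/mol for the barrier in electronic energy above the reactant at its lowest located minimum at ωB97M-V/def2-TZVP//B3LYP-D3(BJ)/def2-SVP in the gas phase was 1.8 kcal/mol too low, which counts as a hit.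

B: Which other starting point is there?

A: The path itself ends in a minimum of its own, and from there the climb is a 17.2 kcal/mol barrier in electronic energy above the minimum at the reactant end of the path at ωB97M-V/def2-TZVP//B3LYP-D3(BJ)/def2-SVP in the gas phase.

B: Now walk through the kinds of energy.

A: For the zero-point term, going from electronic energy to electronic energy with zero-point energy at B3LYP-D3(BJ)/def2-SVP in the gas phase moves the barrier, counted from the reactant at its lowest located minimum, by 0.0 kcal/mol, which counts as about the same. Next, going from electronic energy to enthalpy at B3LYP-D3(BJ)/def2-SVP in the gas phase moves the barrier, counted from the reactant at its lowest located minimum, by 0.9 kcal/mol, which counts as about the same.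

B: And the free energy of activation?

A: That is the free energy of the saddle point minus that of the reactant, thermal and entropic terms included. Here going from electronic energy to free energy (harmonic, 1 atm) at B3LYP-D3(BJ)/def2-SVP in the gas phase raises the barrier, counted from the reactant at its lowest located minimum, by 1.2 kcal/mol. With the harmonic treatment at the other standard state one obtains a 24.0 kcal/mol barrier in free energy (harmonic, 1 M) above the reactant at its lowest located minimum at ωB97M-V/def2-TZVP//B3LYP-D3(BJ)/def2-SVP in the gas phase. With the low modes treated separately the result is a 23.8 kcal/mol barrier in free energy (low modes after Grimme, 1 M) above the reactant at its lowest located minimum at ωB97M-V/def2-TZVP//B3LYP-D3(BJ)/def2-SVP in the gas phase.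

B: What about the two ends of the reaction?

A: The blind forecast of -3.0 kcal/mol for the reaction energy in electronic energy between the separate, relaxed molecules of the two sides at ωB97M-V/def2-TZVP//B3LYP-D3(BJ)/def2-SVP in the gas phase was 0.3 kcal/mol too low, which counts as a hit.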